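How high is the barrier of the step `[O:5]=[CH:1]c1c2ccccc2sc1-c1ccc(C#N)cc1.C1CCC[C:4](=[CH:11]1)[N:9]1[C@@H](CCC1)[C:2]([OH:8])=O>>c1ccc2c(c(sc2c1)-c1ccc(C#N)cc1)[C@@H:1]([OH:5])[C@@H:11]1CCCC/[C:4]1=[N+:9]1/CCC[C@H]1[C:2](=O)[O-:8]`, and what does that one number mean?

C1-C11 forms, O5-H8 forms and H8-O8 breaks. C4-C11 becomes single, N9-C4 becomes double and C1-O5 becomes a single bond. In the substrate, C1 is the aldehyde carbon and O5 its oxygen. The cyclohexanone proline enamine holds a five-membered ring containing nitrogen and a six-membered carbon ring. In this reactant, N9 is bonded to C4, C4 is doubly bonded to C11, and H8 is bonded to O8 of the carboxylic acid group. In the product, C1 carries O5 as a hydroxyl oxygen and is bonded to C11, N9 bears a positive formal charge and O8 a negative one. The two neutral reactants give one product that holds both charges. As drawn, the step is an addition of a proline enamine to an aldehyde.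

How high does the saddle point stand? Does that height change with the kind of energy? Does it change with the place from which it is counted?

For the energies here, the zero is the separate molecules, in gas-phase electronic energy, unless said otherwise. The origin of structures and energies is OrbMol v2 (a neural network potential). The calculation gives the step a 3.1 kcal/mol barrier, in electronic energy, above the separate molecules. The path started from a single starting conformer.

Bare electronic energy is the first kind of energy; free energy is the next one available for this step. The treatment of low modes after Grimme gives each vibration an entropy between that of a harmonic oscillator and that of a free rotor, closer to the rotor the softer the vibration, while zero-point energy and enthalpy stay harmonic. The barrier counted from the separated molecules climbs by 15.4 kcal/mol once free energy (298 K and 1 atm, Grimme's treatment of low modes) is used instead of electronic energy. The same saddle point then carries an 18.5 kcal/mol barrier, in free energy, above the separated molecules.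

From where is the barrier counted? From the complex of the two partners the electronic barrier is 12.4 kcal/mol higher than from the separate molecules. The saddle point now has a 15.5 kcal/mol barrier, in electronic energy, above the complex of both partners. The free-energy counterpart is a 15.8 kcal/mol barrier, in free energy, above the partners' complex.

Where does the step lead? The step has a reaction energy of -3.4 kcal/mol, in electronic energy, between the path's two minima (from the complex, not from the isolated molecules). The potential aims to copy ωB97M-V in def2-TZVPD. To match DFT on like steps, the energy of the saddle point was lowered by three tenths of a kcal/mol. The electronic energies hold no zero-point energy, while a hydrogen moves in this step.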